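`C[C@H]1CC[C@H]2[C@H](C1)[C@H](Cl)[C@@H](O)[C@@](C)(O)[C@]2(C)[C:4](CCO)=[O:5].[MnH:1]<-1<-2(<-[C-]#[O+])(<-[P:3](CC[NH:7]2CC[P:6]1(C)C)(C)C)<-[C-]#[O+]`

I begin at Mn1 and the groups that sit on it. `C[C@H]1CC[C@H]2[C@H](C1)[C@H](Cl)[C@@H](O)[C@@](C)(O)[C@]2(C)[C:4](CCO)=[O:5].[MnH:1]<-1<-2(<-[C-]#[O+])(<-[P:3](CC[NH:7]2CC[P:6]1(C)C)(C)C)<-[C-]#[O+]>>C[C@H]1CC[C@H]2[C@H](C1)[C@H](Cl)[C@@H](O)[C@@](C)(O)[C@]2(C)[C@H:4](CCO)[O-:5].[Mn+:1]<-1<-2(<-[C-]#[O+])(<-[P:6](CC[NH:7]1CC[P:3]2(C)C)(C)C)<-[C-]#[O+]`. The ligands of Mn1 at the start include two carbon monoxide ligands and an amine pincer with two dimethylphosphino arms. I also see H1 on Mn1 and H7 on N7. The partner is a ketone: C4 carries O5, a chain ending in a hydroxyl group, and a ring carbon of a fused carbon framework. That framework holds a chlorine, hydroxyl groups and methyl groups. At the start the two drawn molecules form one complex. What happens here is the shift of a hydride from a pincer complex of manganese to a carbonyl group, as far as the ion pair. In the drawing C4-H1 forms while Mn1-H1 breaks. Both geometries and energies stem from a neural network potential named OrbMol v2. The complex was treated as a singlet throughout.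

The forecaster had the drawing, the kind of step, the method and a note on the starting form, and no number. The forecaster judged that H1 sat on an electron-rich metal, fed by the phosphine arms and N7, with only the carbon monoxide ligands drawing density away, and it reasoned that the hydride was quite willing to leave. It expected H7 to act as a hydrogen-bond donor to O5, first activating the carbonyl and then holding the developing alkoxide, in a polarised outer-sphere delivery. It judged the ketone to be the difficulty, with C4 a hindered centre beside a quaternary ring carbon, which slowed approach and cost some strain at the top of the barrier. It reasoned that the hydroxyl of the chain, and perhaps the ring hydroxyls, offset the charge on the alkoxide, though the starting form might already enjoy hydrogen bonding that had to be partly retained. It expected a modestly uphill step, with a vacant site on the cation and a tight electrostatic hold between the ions, and a moderate barrier raised by the hindrance. Because the step ran uphill, the forecaster expected a somewhat late top of the barrier, with Mn1-H1 stretched and C4-H1 well closed.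

Now I open the calculation. Where does H1 stand on the climb? At the top of the barrier C4-H1 measures 1.63 Å. Mn1-H1 is 1.75 Å at the top of the barrier. The angle Mn1-H1-C4 is 141° at the top of the barrier. Next I check the carbonyl and its partner on the amine. At the top of the barrier O5-C4 is 1.25 Å. O5···H7 measures 2.10 Å at the top of the barrier. N7-H7 is 1.02 Å at the top of the barrier. Then I go round the pincer, donor by donor. At the top of the barrier Mn1-N7 reads 2.15 Å. Mn1-P6 is 2.33 Å at the top of the barrier. Mn1-P3 is 2.29 Å at the top of the barrier. No bond lengths are given for the start and the end, as too few were checked. I move on to the ions. At the end H7 is still on N7 and holds O5, and the two ions lie together as a pair. At the end H1 still bridges to Mn1, a contact that is not drawn.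

OrbMol v2 was fitted to ωB97M-V/def2-TZVPD, and a small network trained at this level on like steps corrected the electronic energies. What does the step cost me? Gas-phase electronic energy is meant, counted from the starting minimum. The climb meets an 18.1 kcal/mol barrier. Only one starting arrangement and conformer of the partners was followed. The end lies 14.2 kcal/mol above the start. From there the way down to the start takes 3.9 kcal/mol for the reverse step. Electronic energies hold no zero-point energy, and a hydrogen moves in this step.

Now I score the forecast, line by line. For the barrier the forecast came to 15.0 kcal/mol, 3.1 kcal/mol too low. On the end minus the start the forecaster said 7.0 kcal/mol, which is 7.2 kcal/mol too low. For C4-H1 at the transition state the guess came to 1.55 Å, 0.08 Å too short. For Mn1-H1 at the saddle point the guess, 1.75 Å, equals what was computed.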